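On seeing `O=Cc1ccc([C:2]#[N+:4][S-:8])cc1.Cl[C:5]#[CH:1]>>O=Cc1ccc(-[c:2]2[n:4][s:8][c:5](Cl)[cH:1]2)cc1`, the first thought goes to the two ends of the carbon-nitrogen-sulfur chain on the aryl ring, which must reach the two carbons of the triple bond. As drawn, from left to right, this step is a 1,3-dipolar cycloaddition of a nitrile sulfide to an alkyne. Partner A is `O=Cc1ccc([C:2]#[N+:4][S-:8])cc1`, which bears C2, N4 and S8, and partner B is `[CH:1]#[C:5]Cl`, which bears C1 and C5. In partner A the chain runs from C2, on the ring, through N4 to S8, and the ring also bears a formyl group para to C2. In partner B, C5 bears the chlorine and C1 bears the hydrogen. Two bonds form, C2-C1 and S8-C5. The product carries a new ring of five atoms. In that ring C2 is joined to N4 and C1, while S8 stands between N4 and C5, and C5 keeps its chlorine. The aryl ring and its formyl group appear unchanged on both sides of the arrow.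

The forecaster reasoned that the dipole was a high-energy, weakly bound species. It reasoned that the new ring would be very stable, so the step should release a great deal of energy. A step of that kind should pass through a transition state that looks more like the separated partners than like the ring. Both forming bonds should still be long at that point, and the forecaster concluded that this would be an early transition state. The forecaster judged the carbon end of the dipole to be the better-overlapping terminus. It reasoned that C1 would be the more accessible alkyne carbon and that the chlorine would polarize the triple bond. The forecaster pictured the soft, diffuse sulfur approaching C5 from farther out. Sulfur was thought to form long bonds in any case. S8-C5 should therefore be considerably longer than C2-C1 at the transition state. The forecaster argued that the chlorine would lower the frontier orbital energy of partner B. That change should help the main orbital interaction of the step. A low barrier above the complex of the two partners should follow.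

The calculation takes up the lengths first. The optimised saddle point has C2-C1 at 2.31 Å at the transition state. The forecast of 2.25 Å for C2-C1 was 0.06 Å too short, which counts as a hit. At the sulfur end, the same structure has S8-C5 at 2.78 Å. The forecast of 2.65 Å for S8-C5 was 0.13 Å too short, which counts as a hit. In the product, the two new bonds stand at C2-C1 at 1.44 Å at the product end of the path and S8-C5 at 1.74 Å.

Bond orders are Wiberg bond orders in the IAO basis and charges are IAO charges, at B3LYP-D3(BJ)/def2-SVP. How far have the two bonds come at the saddle point? The computed values are a bond order of 0.22 for C2-C1 at the transition state and a bond order of 0.20 for S8-C5. C2-C1 has covered 18% of the way to its product bond order, and S8-C5 has covered 17% of the way to its product bond order. On average the two forming bonds stand at 18% of their change in bond order. As to the position of the saddle point on the path, the blind forecast that the transition state would be early holds: this is an early transition state. At the transition state, C2-C1 and S8-C5 are about equally far along. The path has a single stage. C2-N4 and C1-C5, drawn triple in the partners, belong to the new ring in the product. The same structure has a bond order of 2.15 for C2-N4 at the transition state and a bond order of 2.58 for C1-C5.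

Charge moves between the molecules as well: partner A has given up 0.06 e of charge at the transition state, and partner B has taken up 0.06 e of charge at the transition state. On the sulfur atom the calculation has a charge of -0.06 e on S8 at the reactant end of the path and a charge of 0.06 e on S8 at the transition state. C1 carries a charge of -0.23 e on C1 at the reactant end of the path and a charge of -0.27 e on C1 at the transition state.

What does it cost to reach this structure? Energies are given in electronic energy at B3LYP-D3(BJ)/def2-TZVP//B3LYP-D3(BJ)/def2-SVP in the gas phase, unless something else is named, and a barrier is counted from the complex of the two partners. The opening item is the deformation of each molecule. The electronic distortion energy of partner A at B3LYP-D3(BJ)/def2-SVP in the gas phase, 11.9 kcal/mol, is larger than that of partner B, 8.9 kcal/mol. Against this stands an electronic interaction energy of -12.2 kcal/mol between the two distorted partners at the transition state at B3LYP-D3(BJ)/def2-SVP in the gas phase. The 11.9 kcal/mol of electronic energy to distort partner A, the 8.9 kcal/mol of electronic energy to distort partner B and the electronic interaction energy of -12.2 kcal/mol between them add up to the barrier of 8.6 kcal/mol in electronic energy above the separated molecules at B3LYP-D3(BJ)/def2-SVP in the gas phase. The step as a whole comes to a reaction energy of -78.3 kcal/mol in electronic energy between the minima at the two ends of the path at B3LYP-D3(BJ)/def2-TZVP//B3LYP-D3(BJ)/def2-SVP in the gas phase. The climb to the saddle point comes out as a barrier of 14.7 kcal/mol in electronic energy above the complex of the two partners at B3LYP-D3(BJ)/def2-TZVP//B3LYP-D3(BJ)/def2-SVP in the gas phase. The blind forecast of 11.0 kcal/mol for the barrier in electronic energy above the complex of the two partners at B3LYP-D3(BJ)/def2-TZVP//B3LYP-D3(BJ)/def2-SVP in the gas phase was 3.7 kcal/mol too low. B3LYP-D3(BJ)/def2-TZVP puts this step's reaction energy too high: on the same geometries ωB97M-V/def2-TZVP gives -87.9 kcal/mol.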